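On the board we have `COC[N:8]=[N+:1]=[N-:4].C[C:6](C)=[CH:9][N+](=O)[O-]>>COC[N:8]1[N:1]=[N:4][C:6](C)(C)[C@H:9]1[N+](=O)[O-]`. N8 carries the methoxymethyl group, and N4 is the terminal nitrogen of the azide. C6 carries two methyl groups, while C9 carries the nitro group and one hydrogen. On the right, N8-C9 and N4-C6 are new bonds. C9-C6 drops to a single bond, as does N8-N1. The product is a ring of five atoms.

The step drawn here, read from left to right, is a 1,3-dipolar cycloaddition of an azide to an alkene.

What could we say from the structures alone? The forecaster reasoned that the nitro group on C9 would make this pairing faster than an unactivated alkene. It reasoned that building N4-C6 at a fully substituted carbon should cost energy, and that bending the azide should cost energy too. The forecaster judged that these costs would work against the help from the nitro group. The forecaster reasoned that trading two pi bonds for two new single bonds should release much energy. It thought that a quaternary carbon and a nitro-bearing carbon in the new ring should give part of that back, and that losing the alkene's conjugation with the nitro group would too.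

So how high is the climb? We begin by fixing our convention: the level is ωB97M-V/def2-TZVP//B3LYP-D3(BJ)/def2-SVP in the gas phase and the energies are given in electronic energy, unless something else is named; a barrier is counted from the separated molecules. The calculation gives a barrier of 21.6 kcal/mol in electronic energy above the separated molecules at ωB97M-V/def2-TZVP//B3LYP-D3(BJ)/def2-SVP in the gas phase.

The blind forecast of 22.0 kcal/mol for the barrier in electronic energy above the separated molecules at ωB97M-V/def2-TZVP//B3LYP-D3(BJ)/def2-SVP in the gas phase was 0.4 kcal/mol too high, which counts as a hit.

Now we keep the structures and change the method. With the saddle point and the minima on both sides kept as optimised at B3LYP-D3(BJ)/def2-SVP, the barrier in electronic energy above the separated molecules in the gas phase comes to 15.1 kcal/mol at B3LYP-D3(BJ)/def2-SVP, 20.8 kcal/mol at ωB97X-D/6-311+G(d,p), 18.7 kcal/mol at ωB97X-D/def2-SVP, 24.3 kcal/mol at ωB97X-D/def2-TZVP and 21.6 kcal/mol at ωB97M-V/def2-TZVP. We can set each of these beside the geometry's own level in turn. In electronic energy in the gas phase, the change from B3LYP-D3(BJ)/def2-SVP to ωB97X-D/def2-SVP//B3LYP-D3(BJ)/def2-SVP raises the barrier, counted from the separated molecules, by 3.6 kcal/mol. Let us write the next one underneath: in electronic energy in the gas phase, the change from B3LYP-D3(BJ)/def2-SVP to ωB97X-D/6-311+G(d,p)//B3LYP-D3(BJ)/def2-SVP raises the barrier, counted from the separated molecules, by 5.7 kcal/mol. The third line on the board completes the set: in electronic energy in the gas phase, the change from B3LYP-D3(BJ)/def2-SVP to ωB97X-D/def2-TZVP//B3LYP-D3(BJ)/def2-SVP raises the barrier, counted from the separated molecules, by 9.2 kcal/mol.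

Last comes the surrounding medium, treated four ways. Going from the gas phase to a conductor-like polarizable continuum model of acetonitrile at B3LYP-D3(BJ)/def2-SVP, in electronic energy, raises the barrier, counted from the separated molecules, by 2.4 kcal/mol. With the second treatment of that medium, going from the gas phase to the SMD (solvation model based on density) continuum model of acetonitrile at B3LYP-D3(BJ)/def2-SVP, in electronic energy, raises the barrier, counted from the separated molecules, by 1.1 kcal/mol. We then change the medium once more. Going from the gas phase to a conductor-like polarizable continuum model of toluene at B3LYP-D3(BJ)/def2-SVP, in electronic energy, raises the barrier, counted from the separated molecules, by 1.3 kcal/mol. Under its second treatment, going from the gas phase to the SMD (solvation model based on density) continuum model of toluene at B3LYP-D3(BJ)/def2-SVP, in electronic energy, moves the barrier, counted from the separated molecules, by 0.5 kcal/mol, which counts as about the same.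

Now to where the step leads. We write down a -20.8 kcal/mol reaction energy in electronic energy between the minima at the two ends of the path at B3LYP-D3(BJ)/def2-SVP in the gas phase. The calculation also has a -27.9 kcal/mol reaction energy in electronic energy between the minima at the two ends of the path at ωB97M-V/def2-TZVP//B3LYP-D3(BJ)/def2-SVP in the gas phase. We add a -35.1 kcal/mol reaction energy in electronic energy between the separate, relaxed molecules of the two sides at ωB97M-V/def2-TZVP//B3LYP-D3(BJ)/def2-SVP in the gas phase. The blind forecast of -29.0 kcal/mol for the reaction energy in electronic energy between the separate, relaxed molecules of the two sides at ωB97M-V/def2-TZVP//B3LYP-D3(BJ)/def2-SVP in the gas phase was 6.1 kcal/mol too high.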